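Let us start with what sits on the atoms that react. On the left of the board stands `c1ccc([C:1]#[N+:3][S-:6])cc1`: a phenyl group sits on C1, N3 lies between C1 and S6, and the drawing puts a positive formal charge on N3 and a negative one on S6. Its partner is `CC[C:2]#[C:4]C`, where an ethyl group sits on C2, a methyl group sits on C4, and a triple bond joins those two carbons. On the right we draw `CC[c:2]1[s:6][n:3][c:1](-c2ccccc2)[c:4]1C`, a five-membered ring with the phenyl, ethyl and methyl groups in place on its three carbons.

As drawn, from left to right, this step is a 1,3-dipolar cycloaddition of a nitrile sulfide to an alkyne. Reading the two sides against each other, we see two new bonds: C1-C4 joins the phenyl-bearing carbon to the methyl-bearing one, and S6-C2 joins sulfur to the ethyl-bearing carbon. The saddle point and the minima on both sides are optimised at B3LYP-D3(BJ)/def2-SVP, and each other level we use is a single point on those geometries. That leaves two questions for the board. How high is the barrier to this step, and how far does that number differ from one level to another?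

Unless something else is named, an energy here is an electronic energy at B3LYP-D3(BJ)/def2-SVP in the gas phase and a barrier is counted from the separated molecules. We take the two other levels in turn, shifts before barriers. Set against B3LYP-D3(BJ)/def2-SVP, M06-2X/6-31G(d)//B3LYP-D3(BJ)/def2-SVP raises the barrier, counted from the separated molecules, by 4.1 kcal/mol; both barriers are in electronic energy in the gas phase. The next level on our list brings a shift of its own: set against B3LYP-D3(BJ)/def2-SVP, ωB97X-D/def2-TZVP//B3LYP-D3(BJ)/def2-SVP raises the barrier, counted from the separated molecules, by 6.1 kcal/mol; both barriers are in electronic energy in the gas phase. With both shifts on the board, we write down the barriers themselves. Level after level on the same structures (the saddle point and the minima on both sides, from B3LYP-D3(BJ)/def2-SVP), the barrier in electronic energy above the separated molecules in the gas phase reads 10.8 kcal/mol at B3LYP-D3(BJ)/def2-SVP, 14.9 kcal/mol at M06-2X/6-31G(d) and 16.9 kcal/mol at ωB97X-D/def2-TZVP.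

Now we turn to the two ends of the step, the separate molecules on the left and the product on the right. For the level of the optimisation, the calculation has a reaction energy of -75.1 kcal/mol between the separate, relaxed molecules of the two sides, in electronic energy at B3LYP-D3(BJ)/def2-SVP in the gas phase. The first single point brings a reaction energy of -78.0 kcal/mol between the separate, relaxed molecules of the two sides, in electronic energy at M06-2X/6-31G(d)//B3LYP-D3(BJ)/def2-SVP in the gas phase. The second single point completes our column with a reaction energy of -80.0 kcal/mol between the separate, relaxed molecules of the two sides, in electronic energy at ωB97X-D/def2-TZVP//B3LYP-D3(BJ)/def2-SVP in the gas phase.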